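Both sides keep the same frame: one palladium, one chelate through two phosphorus atoms, a chlorinated aryl with its enone arm, and a dimethylaminophenyl end. I set out the step.

`[Pd+:4]<-1([CH2:2][CH2:5]c2cccc(c2/C=C/C(=O)/C=C/c2ccc(N(C)C)cc2)Cl)<-[P:1](CCC[P:3]1(c1ccccc1)c1ccccc1)(c1ccccc1)c1ccccc1>>[PdH+:4]<-1<-2(<-[P:1](c3ccccc3)(c3ccccc3)CCC[P:3]2(c2ccccc2)c2ccccc2)<-[CH2:2]=[CH:5]1c1cccc(c1/C=C/C(/C=C/c1ccc(N(C)C)cc1)=O)Cl`

What happens here is the loss of a beta hydrogen from a cationic palladium alkyl to the metal. By the drawing, Pd4-H5 forms, and C5-H5 breaks; C5 joins Pd4 as part of the bound alkene. On the metal I read C2 and two phosphorus atoms. C2 joins C5, and C5 carries the aryl. At the start Pd4 bears bis(diphenylphosphino)propane. A neural network potential named OrbMol v2 provided the energies and geometries. At the start H5 and C5 are held by Pd4 in an agostic contact, which the drawing does not show. The whole carries one positive charge overall, with no counterion. This is one step of the cycle, from a complex taken as already formed. I turn to the forecast before any result.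

The forecaster was given the drawing, the kind of step and a note on the starting form, and no number. It reasoned that the agostic start had prepaid much of the bond-breaking, leaving H5 only a brief move onto the metal, and it looked for a low barrier. It judged that the chelate held both phosphorus atoms cis, forcing the new hydride opposite P3 and the alkene opposite P1. It took hydride facing phosphine as a poor pairing that pushed the product slightly uphill, while the positive charge kept the metal eager for the alkene. It reckoned that the aryl on C5, which it mistakenly took to have both chloride and the enone arm at its ortho positions (the arm is ortho, but the chloride is meta), would turn away from the new double bond and gain little from it, though it would help C5 carry positive charge in the saddle. With the product uphill, it placed the saddle late, with Pd4-H5 almost fully formed and C5-H5 well stretched.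

I follow the travelling hydrogen first. C5-H5 passes from 1.19 Å at the outset to 1.66 Å at the top. On C5-H5 in the transition state the forecaster said 1.50 Å, which is 0.16 Å too short. Pd4-H5 moves from 1.59 Å at the top to 1.56 Å at the finish. For Pd4-H5 at the saddle the forecast was 1.61 Å, 0.02 Å too long. Now I check the carbons. At the outset Pd4-C5 is 2.31 Å, at the top 2.28 Å. At the outset Pd4-C2 is 2.04 Å, at the top 2.15 Å, at the finish 2.29 Å. C2-C5 measures 1.41 Å at the top, against 1.49 Å at the outset and 1.37 Å at the finish. Then I go to the phosphorus atoms. Pd4-P3 comes to 2.31 Å at the top, against 2.24 Å at the outset and 2.35 Å at the finish. Pd4-P1 is 2.34 Å at the outset, 2.29 Å at the top and 2.24 Å at the finish. On Pd4, C2 lies opposite P1 at the start and the former H5 opposite P3 at the end, and no rearranged form was calculated. Energies come last. OrbMol v2 was fitted to ωB97M-V/def2-TZVPD; a small network trained at this level on similar steps corrected the electronic energies. Zero-point energy is not part of the electronic energies, and a hydrogen moves in this step. Gas-phase electronic energy is meant, measured from the first minimum. I find a saddle point 3.9 kcal/mol above the start. The barrier belongs to one initial conformer. The guess for the barrier, 4.5 kcal/mol, came out 0.6 kcal/mol too high. The step ends 2.0 kcal/mol above its start. The forecast of 3.0 kcal/mol for end minus start proved 1.0 kcal/mol too high. In one direction, forward or back, the barrier is near the error of the method.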